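Here on the board is what the forecaster looked at: `CC(C)[N@H+:5]([C@@H](c1ccccc1)[C@H](CO)OCc1ccccc1)[C@:11](Oc1ccccc1)(OC(C)(C)C)[O-:1].[c:4]1(cccc[nH:8]1)=[O:3]>>c1cc(CO[C@H]([C@@H]([N:5](C(C)C)[C@:11](OC(C)(C)C)([OH:1])Oc2ccccc2)c2ccccc2)CO)ccc1.[OH:3][c:4]1cccc[n:8]1`. The forecaster thought of the charges on N5 and O1 before anything else. They should be very costly in the gas phase with only C11 between them.

Let us read the drawing ourselves, slowly. In the substrate, N5 carries H5 and a formal plus charge, and O1 carries a formal minus charge. Both are bonded to C11, which also bears the phenoxy and tert-butoxy groups. In the pyridone, the ring nitrogen N8 carries H8, and C4 carries O3 as a carbonyl oxygen. Two bonds must form, O1-H8 and H5-O3, and two must break, N5-H5 and N8-H8. In the products, O1 carries the former H8 and O3 carries the former H5. As drawn, the step is a proton relay via 2-pyridone which converts a zwitterionic tetrahedral adduct into the neutral one.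

Back to the forecaster's thinking. The forecaster argued that neutralising those charges should release a great deal of energy. It reasoned that this release should far exceed the penalty for moving the pyridone into its hydroxy tautomer. A step of that kind, with only light atoms moving, should come easily. The forecaster assumed that short contacts from H8 to O1 and from H5 to O3 would be in place in the reactants, so that little heavy-atom reorganisation would be needed.

For the saddle point, the forecaster reasoned that the proton going to O1 should run ahead because O1 would be the strongest base present. H8 should then sit largely on O1. In the forecaster's view the developing negative charge on the pyridone would pull H5 off N5. H5 should stay closer to N5, with a long distance to O3.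

Now we turn to the calculation. OrbMol v2 (a neural network potential) gave structures and energies. The measure is gas-phase electronic energy, from the reactant-side minimum; at the start of the path the molecules form a single complex.

How high is the climb, and what does the whole step give? For the whole step we write down a reaction energy of -3.8 kcal/mol from the first minimum to the last, with the products together as one complex. For the climb we write down a 7.2 kcal/mol barrier. The blind guess of 3.0 kcal/mol for the barrier turned out 4.2 kcal/mol too low. Only one starting conformer and arrangement of the partners was followed.

Let us fix the outer pictures on the board. For the two bonds that break, the computation gives N5-H5 of length 1.04 Å at the path's start and an N8-H8 distance of 1.05 Å at the path's reactant end. For the two bonds that form, it has O1-H8 measuring 1.00 Å in the path's last minimum and an H5-O3 distance of 0.98 Å at the path's end.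

Now the saddle point, beginning with the two bonds that break. N8-H8 in the transition structure, 1.52 Å, is longer than N5-H5, 1.22 Å. The Wiberg bond orders were taken from GFN2-xTB. For this pair we read N5-H5 with a bond order of 0.50 in the transition state and N8-H8 with a bond order of 0.20. Around C11 we have C11-O1 with a bond order of 1.07 and N5-C11 with a bond order of 0.86. In the pyridone we have O3-C4 with a bond order of 1.31.

Next come the two bonds that form. We read O1-H8 with a bond order of 0.66 and H5-O3 with a bond order of 0.36. Turning to the distances, the computed structure shows O1-H8 measuring 1.05 Å in the transition state. The guess of 1.20 Å for O1-H8 lay 0.15 Å too long. For the proton arriving on O3 we have H5-O3 measuring 1.30 Å in the transition state. The forecast of 1.45 Å for H5-O3 ended up 0.15 Å too long. The potential was fitted to ωB97M-V in def2-TZVPD. To agree with DFT on steps of this kind, the energy of the saddle point was lowered by three tenths of a kcal/mol. Zero-point energy is not part of the electronic energies, and a hydrogen moves in this step.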